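The forecaster could see the drawing of the reaction: `C[S:3]CC1CCC1.C#C[CH2:9][Br:8]>>C#C[CH2:9][S@@+:3](C)CC1CCC1.[Br-:8]`. It could see no energy, no length and no charge from the calculation.

The drawing itself settles what changes. S3 bears a methyl group and a methylene group that leads into a four-membered carbon ring. C9 is a methylene carbon bound to Br8 and to the alkyne. S3-C9 forms, and C9-Br8 breaks. In the product S3 holds three carbon substituents and a formal positive charge, while Br8 stands alone as bromide. As drawn, from left to right, this step is a bimolecular alkylation of a sulfide by an alkyl halide to a sulfonium salt. Partner A is `C[S:3]CC1CCC1`, which bears S3, and partner B is `C#C[CH2:9][Br:8]`, which bears Br8 and C9.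

How high should the barrier be? The forecaster reasoned that S3 would be a soft and polarizable attacker and a good match for the soft bond to bromine. It reasoned that the groups on sulfur would leave the backside approach open. The forecaster argued that the alkyne next to C9 would lend pi conjugation to the trigonal transition state. It assumed bromide to be a good leaving group. The forecaster concluded that these features would point to one estimate for the barrier.

What should the transition state look like? The forecaster pictured the two bonds changing fairly synchronously. It expected S3-C9 to stay longer than a normal sulfur-carbon single bond and C9-Br8 to be stretched beyond its resting length. The forecaster reasoned that the polar medium would stabilize the ionic product and that the step would be neither strongly uphill nor strongly downhill. It concluded that the transition state would sit near the middle of the path, and it judged a length for each of the two bonds from that picture.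

What does the computed path look like? The path runs in one stage.

Now the bond that breaks. For it, the optimised structures have a C9-Br8 distance of 2.01 Å at the reactant end of the path and a C9-Br8 distance of 2.56 Å at the transition state. The forecast of 2.50 Å for C9-Br8 was 0.06 Å too short, which counts as a hit.

The bond that forms comes next. For this one, the calculation has an S3-C9 distance of 1.85 Å at the product end of the path and an S3-C9 distance of 2.58 Å at the transition state. The forecast of 2.35 Å for S3-C9 was 0.23 Å too short.

Two terms are needed for the next question: by bond order is meant the Wiberg bond order in the IAO basis, by charge the IAO charge, at B3LYP-D3(BJ)/ma-def2-SVP (with p functions on hydrogen). How far have the two bonds come? The saddle point carries an S3-C9 bond order of 0.33 at the transition state and a C9-Br8 bond order of 0.41. S3-C9 has made 34% of its change in bond order, and C9-Br8 has made 56% of its change in bond order. The two forming and breaking bonds have made 45% of their change in bond order on average, and the same structure has a synchronicity of 0.76 at the transition state. By bond order, the two bonds change less synchronously than the forecaster pictured, with the breaking of C9-Br8 ahead. The blind forecast that the transition state would be central holds: the transition state is central.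

Where has the charge gone by then? On the attacking atom, the calculation sets S3 with a charge of 0.03 e at the reactant end of the path beside S3 with a charge of 0.27 e at the transition state. On the carbon under attack, the pair is C9 with a charge of -0.26 e at the reactant end of the path and C9 with a charge of -0.17 e at the transition state. On the departing atom, the pair is Br8 with a charge of -0.11 e at the reactant end of the path and Br8 with a charge of -0.61 e at the transition state. Counted over whole molecules, partner A has given up 0.33 e of charge at the transition state, and partner B has taken up 0.33 e of charge at the transition state.

The energy of the step remains to be settled. Energies are given in electronic energy at ωB97M-V/def2-TZVP//B3LYP-D3(BJ)/ma-def2-SVP (with p functions on hydrogen) in a conductor-like polarizable continuum model of acetonitrile, unless something else is named, and a barrier is counted from the separated molecules; the geometries were optimised in that medium too. The step as a whole has a reaction energy in electronic energy between the separate, relaxed molecules of the two sides at ωB97M-V/def2-TZVP//B3LYP-D3(BJ)/ma-def2-SVP (with p functions on hydrogen) in a conductor-like polarizable continuum model of acetonitrile that comes to -7.6 kcal/mol.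

What does it cost to bring the two partners to the saddle point? The 0.9 kcal/mol of electronic energy to distort partner A, the 18.4 kcal/mol of electronic energy to distort partner B and the electronic interaction energy of -13.0 kcal/mol between them add up to the barrier of 6.3 kcal/mol in electronic energy above the separated molecules at B3LYP-D3(BJ)/ma-def2-SVP (with p functions on hydrogen) in a conductor-like polarizable continuum model of acetonitrile. The electronic distortion energy of partner B at B3LYP-D3(BJ)/ma-def2-SVP (with p functions on hydrogen) in a conductor-like polarizable continuum model of acetonitrile, 18.4 kcal/mol, is larger than that of partner A, 0.9 kcal/mol.

That leaves the height of the barrier across the functionals. Keeping the structures of the saddle point and of the minima on both sides as B3LYP-D3(BJ)/ma-def2-SVP (with p functions on hydrogen) gave them, the barrier in electronic energy above the separated molecules in a conductor-like polarizable continuum model of acetonitrile is 6.3 kcal/mol at B3LYP-D3(BJ)/ma-def2-SVP (with p functions on hydrogen), 6.9 kcal/mol at B3LYP-D3(BJ)/def2-TZVP, 10.6 kcal/mol at PBE0-D3(BJ)/def2-TZVP, 15.6 kcal/mol at ωB97X-D/def2-TZVP and 15.6 kcal/mol at ωB97M-V/def2-TZVP. The blind forecast of 17.0 kcal/mol for the barrier in electronic energy above the separated molecules at ωB97M-V/def2-TZVP//B3LYP-D3(BJ)/ma-def2-SVP (with p functions on hydrogen) in a conductor-like polarizable continuum model of acetonitrile was 1.4 kcal/mol too high, which counts as a hit.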